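The question is how high the barrier is for losing the two-carbon bridge from the bicyclic reactant drawn below, and what its transition state looks like.

The forecaster could see the structures, the bonds that change, the level, the medium and what was asked; it could see no number of the calculation. The reaction as drawn is `N#C[C:2]1=[C:11](C#N)[C@@:9]2(c3ccccn3)[CH:5]=[CH:1][C@@H:7]1[CH2:4][CH2:3]2>>N#C[c:2]1[c:11](C#N)[c:9](-c2ccccn2)[cH:5][cH:1][cH:7]1.[CH2:4]=[CH2:3]`.

As drawn, from left to right, this step is a retro-Diels-Alder loss of an alkene from a bicyclooctadiene to an arene.

The drawing can be read directly. C2 and C11 are joined by a double bond, and each carries a cyano group. C1 and C5 are joined by another double bond. The bridgehead C9 carries the pyridyl ring and no hydrogen, while the bridgehead C7 carries one hydrogen. C3 and C4 are the two methylene carbons of the saturated bridge between them. The two bonds that break are C9-C3 and C7-C4, so the bridge leaves as ethylene and the remaining ring becomes an arene with two neighbouring cyano groups and the pyridyl ring.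

The forecaster reasoned that the quaternary C9 would spread radical-like character into the pyridyl ring and the dicyano-substituted alkene. It reasoned that the tertiary C7 would trail, mistakenly taking it to sit beside a less activated alkene than C9 does, when both bridgeheads are bonded to the same two alkenes. C9-C3 was expected to be clearly longer than C7-C4 at the transition state, with both stretched past a normal single bond and neither yet severed. The forecaster argued that two strong single bonds had to break before the new ring repaid the cost, and it thought that the two cyano groups and the aryl group would lower that cost relative to the bare hydrocarbon. The forecaster judged the barrier from these opposing effects. The forecaster concluded that the large driving force should place the transition state roughly midway along the bond-breaking coordinate.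

Now the calculation, beginning with the geometry of the bonds that break. The reactant has C9-C3 measuring 1.59 Å at the reactant end of the path and C7-C4 measuring 1.57 Å. The saddle point between the two ends has a single imaginary frequency of 551i cm-1. Its structure has C9-C3 measuring 2.18 Å at the transition state. The forecast of 2.38 Å for C9-C3 is 0.20 Å longer than the calculated value. The opposite bridgehead shows C7-C4 measuring 2.03 Å. The forecast of 2.12 Å for C7-C4 is 0.09 Å longer than the calculated value and counts as a hit. Of the stretching of the two breaking bonds in the imaginary mode, C9-C3 makes up 36%, and of the stretching of the two breaking bonds in the imaginary mode, C7-C4 makes up 64%.

By bond order is meant the Wiberg bond order in the IAO basis, by charge the IAO charge, at B3LYP-D3(BJ)/def2-SVP. How far have the bonds changed at the saddle point? The two breaking bonds carry a bond order of 0.42 for C9-C3 at the transition state and a bond order of 0.50 for C7-C4. The bridge bond that ends up in the departing alkene has a bond order of 1.42 for C4-C3. The ring bonds drawn double in the reactant have a bond order of 1.47 for C11-C2 and a bond order of 1.69 for C1-C5. Of the ring bonds drawn single in the reactant, those at C9 have a bond order of 1.15 for C9-C11 and a bond order of 1.18 for C9-C5. Those at C7 have a bond order of 1.16 for C2-C7 and a bond order of 1.18 for C7-C1.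

One bridgehead runs from a charge of 0.02 e on C9 at the reactant end of the path to a charge of 0.03 e on C9 at the transition state. The other runs from a charge of -0.11 e on C7 at the reactant end of the path to a charge of -0.09 e on C7 at the transition state. Along the path the bonds change in one stage. C9-C3 stands at 55% of its change in bond order at the transition state, and C7-C4 stands at 47% of its change in bond order. The two breaking bonds have made 51% of their change in bond order on average, alongside a synchronicity of 0.93 at the transition state. Turning to the place of the saddle point on the path, the blind forecast that the transition state would be central holds: the transition state is central.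

That leaves the energies. The level is ωB97M-V/def2-TZVP//B3LYP-D3(BJ)/def2-SVP in the gas phase and the energies are given in free energy (harmonic, 1 atm), unless something else is named; a barrier is counted from the minimum at the reactant end of the path. The step comes with a -8.0 kcal/mol reaction energy in free energy (harmonic, 1 atm) between the minima at the two ends of the path at ωB97M-V/def2-TZVP//B3LYP-D3(BJ)/def2-SVP in the gas phase. A continuum medium is the next question. Going from the gas phase to a conductor-like polarizable continuum model of acetonitrile at B3LYP-D3(BJ)/def2-SVP, in electronic energy, moves the barrier, counted from the reactant at its lowest located minimum, by 0.6 kcal/mol, which counts as about the same. Going from the gas phase to the SMD (solvation model based on density) continuum model of toluene at B3LYP-D3(BJ)/def2-SVP, in electronic energy, moves the barrier, counted from the reactant at its lowest located minimum, by 0.4 kcal/mol, which counts as about the same. The height of the barrier itself remains. In the calculation, keeping the structures of the saddle point and of the minima on both sides as B3LYP-D3(BJ)/def2-SVP gave them, the barrier in free energy (harmonic, 1 atm) above the minimum at the reactant end of the path in the gas phase is 24.7 kcal/mol at B3LYP-D3(BJ)/def2-SVP, 28.7 kcal/mol at M06-2X/6-311+G(d,p), 30.8 kcal/mol at PBE0-D3(BJ)/def2-SVP, 33.8 kcal/mol at ωB97X-D/def2-SVP and 31.6 kcal/mol at ωB97M-V/def2-TZVP. The blind forecast of 35.0 kcal/mol for the barrier in free energy (harmonic, 1 atm) above the minimum at the reactant end of the path at ωB97M-V/def2-TZVP//B3LYP-D3(BJ)/def2-SVP in the gas phase lies 3.4 kcal/mol over the calculated value.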